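Which bonds change in the step `O1[C@H](CCCCCC)[C@@H]2OC([C:3](=[CH2:2])[C@@H]2C1=O)=O.C1CCCC[CH:9]1>>C(C)CCCC[C@@H]1[C@@H]2OC(=O)[C:3]([CH2:2][CH:9]3CCCCC3)[C@@H]2C(O1)=O`, how long are they at the transition state, and how high is the barrier?

In the substrate, C2 is a methylene carbon that bears two hydrogens and is double-bonded to C3. C3 bears a carbonyl group and is also bonded to a ring-fusion carbon. The substrate consists of two fused five-membered rings, each containing an oxygen and a carbonyl group, and the hexyl chain sits on the ring that lacks the alkene. In the cyclohexyl radical, C9 is the ring carbon with one hydrogen, flanked by two ring methylene groups.

As drawn, the step is an attack of a carbon radical at the unsubstituted end of an alkene that bears a carbonyl group.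

One new bond forms, C2-C9, and C2-C3 falls to a single bond. In the product as drawn, C3 carries the unpaired electron, next to its carbonyl group.

How far apart are C2 and C9 in the transition structure, and how much has C2-C3 stretched? The transition state shows C2-C9 measuring 2.37 Å in the transition structure, beside C2-C3 at 1.35 Å in the transition state. For comparison, the calculation shows C2-C3 of length 1.32 Å at the path's reactant end and C2-C3 at 1.48 Å at the end of the path. The new bond comes to C2-C9 at 1.55 Å at the product end of the path.

How high is the barrier, and where does the step finish? For the energies, gas-phase electronic energy is meant, measured from the partners' complex. The source of energies and geometries is a neural network potential named OrbMol v2. For this addition, the computation gives a barrier that comes to 1.6 kcal/mol. The overall step has a reaction energy that comes to -28.8 kcal/mol between the two end minima. Only one starting arrangement and conformer of the partners was followed. The potential imitates ωB97M-V with def2-TZVPD.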